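On seeing `CC[N:6]([OH:4])[CH2:2][C:9](C)=O`, the forecaster pictured a fragmentation in which the four reacting atoms O4, N6, C2 and C9 would close up into a cyclic array. The drawn structures fix what must happen. The hydroxyl oxygen O4 sits on N6, the methylene carbon C2 links N6 to the carbonyl carbon C9, and the products are the acid `C[C:9](=O)[OH:4]` and the imine `CC[N:6]=[CH2:2]`. C9-O4 forms, C2-C9 breaks, N6-O4 breaks, and C2-N6 rises to a double bond. The hydrogen on O4 stays on O4 in the acid.

The forecaster reasoned that a four-centre rearrangement would suffer from poor orbital alignment. It reasoned that the weakness of the nitrogen-oxygen bond and a strongly downhill conversion should only partly offset this handicap. Some polar help was expected from the carbonyl carbon accepting the oxygen lone pair, and the nitrogen lone pair was expected to push the oxygen out. The forecaster judged that the ethyl and methyl groups would be spectators with a mild stabilising effect. The barrier was expected to lie above that of common pericyclic steps with wider cyclic arrays. For the geometry, the forecaster argued that C2-C9 should be strongly stretched at the saddle point, since it thought this the strongest of the bonds to be broken. The forecaster thought that N6-O4 should be lengthened by a smaller amount, since it assumed this bond to start out much weaker. With breaking and forming thought to be in balance, the transition state was expected to be central.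

The geometry comes first. In the reactant minimum the calculation has a C2-C9 distance of 1.53 Å at the reactant end of the path, and the optimised saddle point shows a C2-C9 distance of 1.73 Å at the transition state. For this carbon-carbon separation, the forecast of 2.05 Å for C2-C9 is 0.32 Å longer than the calculated value. The nitrogen-oxygen bond starts from an N6-O4 distance of 1.41 Å at the reactant end of the path, and the four-membered ring of reacting atoms holds an N6-O4 distance of 1.95 Å at the transition state. The forecast of 1.85 Å for N6-O4 is 0.10 Å shorter than the calculated value and counts as a hit. The guess that N6-O4 would lengthen less than C2-C9, however, does not hold: it lengthens more. The new contact appears as a C9-O4 distance of 1.74 Å.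

How far each bond has come is a matter of bond orders; the charges are IAO charges and the bond orders are of Wiberg's kind, in the IAO basis, at B3LYP-D3(BJ)/def2-SVP. By that measure, N6-O4 stands at 57% of its change in bond order at the transition state, while C9-O4 stands at 48% of its change in bond order. For the carbon-carbon bond, C2-C9 stands at 32% of its change in bond order. Over the set, the three forming and breaking bonds have made 46% of their change in bond order on average. As to where the saddle point lies on the path, the blind forecast that the transition state would be central holds: this is a central transition state.

The height of the saddle point remains. Here energies are given in electronic energy at ωB97M-V/def2-TZVP//B3LYP-D3(BJ)/def2-SVP in the gas phase, unless something else is named, and a barrier is counted from the minimum at the reactant end of the path. The fragmentation ends with a -34.3 kcal/mol reaction energy in electronic energy between the minima at the two ends of the path at ωB97M-V/def2-TZVP//B3LYP-D3(BJ)/def2-SVP in the gas phase. The climb out of the reactant minimum is found as a barrier in electronic energy above the minimum at the reactant end of the path at ωB97M-V/def2-TZVP//B3LYP-D3(BJ)/def2-SVP in the gas phase that comes to 54.6 kcal/mol. On this quantity, the blind forecast of 42.0 kcal/mol for the barrier in electronic energy above the minimum at the reactant end of the path at ωB97M-V/def2-TZVP//B3LYP-D3(BJ)/def2-SVP in the gas phase lies 12.6 kcal/mol under the calculated value.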